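I start from the drawing: `C[C:5](=O)[C@:7]1(C2CC2)[CH:1]=[CH:8][CH:3]=[CH:6]1>>C[C:5](=O)[C@H:1]1[C:7](C2CC2)=[CH:6][CH:3]=[CH:8]1`. The ring holds five carbons. C7 is its saturated carbon. It carries two groups: the acetyl group, bound through its carbonyl carbon C5, and a cyclopropyl ring. C1 is its neighbour in the ring and bears one hydrogen. On the right side the acetyl group sits on C1, and the cyclopropyl ring stays on C7. So C5-C7 breaks and C5-C1 forms. C1-C8 drops to a single bond, and so does C3-C6. C7-C6 rises to a double bond, and C8-C3 rises to a double bond.

The step drawn here, read from left to right, is a [1,5]-sigmatropic shift of an acyl group around a cyclopentadiene ring.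

What would one expect from these structures? The forecaster pictured C5 accepting electron density from the diene end during the slide. An acyl group should move more readily than an alkyl group on the same ring. The forecaster reasoned that two groups on one saturated carbon would cost energy. Moving the acetyl group off C7 should give that energy back. The forecaster thought the cyclopropyl ring would gain from conjugation on the new alkene carbon C7. Both effects should point the same way, so the product should lie below the reactant. The forecaster assumed a limited gain, since the diene and the carbonyl would stay the same in kind.

Now I need a number. What follows is electronic energy at ωB97M-V/def2-TZVP on geometries from B3LYP-D3(BJ)/def2-SVP in the gas phase wherever nothing else is named, with each barrier counted from the reactant at its lowest located minimum. I take the height of the saddle point. The calculation finds a barrier in electronic energy above the reactant at its lowest located minimum at ωB97M-V/def2-TZVP//B3LYP-D3(BJ)/def2-SVP in the gas phase that comes to 21.2 kcal/mol. The blind forecast of 22.0 kcal/mol for the barrier in electronic energy above the reactant at its lowest located minimum at ωB97M-V/def2-TZVP//B3LYP-D3(BJ)/def2-SVP in the gas phase came out 0.8 kcal/mol too high, which counts as a hit.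

I leave the bare electronic energy and go one kind at a time. The next stop shows a barrier in electronic energy with zero-point energy above the reactant at its lowest located minimum at ωB97M-V/def2-TZVP//B3LYP-D3(BJ)/def2-SVP in the gas phase that comes to 20.5 kcal/mol. One step on stands a barrier in enthalpy above the reactant at its lowest located minimum at ωB97M-V/def2-TZVP//B3LYP-D3(BJ)/def2-SVP in the gas phase that comes to 20.2 kcal/mol. Then I reach a barrier in free energy (harmonic, 1 atm) above the reactant at its lowest located minimum at ωB97M-V/def2-TZVP//B3LYP-D3(BJ)/def2-SVP in the gas phase that comes to 21.1 kcal/mol. The treatment of low modes after Grimme places each vibration's entropy between that of a harmonic oscillator and that of a free rotor, the softer the vibration the closer to the rotor, while zero-point energy and enthalpy stay harmonic. With that treatment I read a barrier in free energy (low modes after Grimme, 1 atm) above the reactant at its lowest located minimum at ωB97M-V/def2-TZVP//B3LYP-D3(BJ)/def2-SVP in the gas phase that comes to 20.9 kcal/mol. The standard state is my last switch. The harmonic route now gives a barrier in free energy (harmonic, 1 M) above the reactant at its lowest located minimum at ωB97M-V/def2-TZVP//B3LYP-D3(BJ)/def2-SVP in the gas phase that comes to 21.1 kcal/mol. The route after Grimme gives a barrier in free energy (low modes after Grimme, 1 M) above the reactant at its lowest located minimum at ωB97M-V/def2-TZVP//B3LYP-D3(BJ)/def2-SVP in the gas phase that comes to 20.9 kcal/mol.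

Now I keep the geometries and change the level. On the geometries optimised at B3LYP-D3(BJ)/def2-SVP, the saddle point's and those of the minima on both sides, the barrier in electronic energy above the reactant at its lowest located minimum in the gas phase comes to 18.4 kcal/mol at B3LYP-D3(BJ)/def2-SVP, 18.4 kcal/mol at B3LYP-D3(BJ)/def2-TZVP, 19.5 kcal/mol at M06-2X/6-311+G(d,p), 20.7 kcal/mol at ωB97X-D/def2-SVP and 21.2 kcal/mol at ωB97M-V/def2-TZVP. I check each one against the level of the geometries. Going from B3LYP-D3(BJ)/def2-SVP to B3LYP-D3(BJ)/def2-TZVP//B3LYP-D3(BJ)/def2-SVP, in electronic energy in the gas phase, moves the barrier, counted from the reactant at its lowest located minimum, by 0.0 kcal/mol, which counts as about the same. Going from B3LYP-D3(BJ)/def2-SVP to M06-2X/6-311+G(d,p)//B3LYP-D3(BJ)/def2-SVP, in electronic energy in the gas phase, raises the barrier, counted from the reactant at its lowest located minimum, by 1.1 kcal/mol. Going from B3LYP-D3(BJ)/def2-SVP to ωB97X-D/def2-SVP//B3LYP-D3(BJ)/def2-SVP, in electronic energy in the gas phase, raises the barrier, counted from the reactant at its lowest located minimum, by 2.3 kcal/mol.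

Last, I ask where the step leads. The step shows a reaction energy of -3.4 kcal/mol in electronic energy between the minima at the two ends of the path at ωB97M-V/def2-TZVP//B3LYP-D3(BJ)/def2-SVP in the gas phase. It also shows a reaction energy of -4.4 kcal/mol in electronic energy between the minima at the two ends of the path at B3LYP-D3(BJ)/def2-SVP in the gas phase. The calculation adds a reaction energy of -3.5 kcal/mol in electronic energy between the separate, relaxed molecules of the two sides at ωB97M-V/def2-TZVP//B3LYP-D3(BJ)/def2-SVP in the gas phase. The blind forecast of -4.0 kcal/mol for the reaction energy in electronic energy between the separate, relaxed molecules of the two sides at ωB97M-V/def2-TZVP//B3LYP-D3(BJ)/def2-SVP in the gas phase came out 0.5 kcal/mol too low, which counts as a hit.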